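`C=C(/[CH:5]=[CH:4]\O)[N:8](C)O`

Let us start with the bookkeeping of bonds, and you will see that the list is short. N8-C4 forms. C4-C5, drawn double in the reactant, drops to a single bond. Here is the whole step with its labels: `C=C(/[CH:5]=[CH:4]\O)[N:8](C)O>>C=C1[CH-:5][C@@H:4](O)[N@+:8]1(C)O`.

Now read the reactant, `C=C(/[CH:5]=[CH:4]\O)[N:8](C)O`, with me. N8 carries a methyl group and a hydroxyl group, and it is bonded to a carbon that also holds a terminal methylene group. That same carbon is bonded to C5, C5 is double-bonded to C4, and C4 bears a hydroxyl group. What happens when the nitrogen reaches round to the end of that chain? A ring closes, and you can count its members in the product `C=C1[CH-:5][C@@H:4](O)[N@+:8]1(C)O`: N8, the carbon with the methylene group, C5 and C4. As drawn, N8 is now written with a formal positive charge and C5 with a formal negative charge. At the saddle point the reacting atoms form a ring of four atoms.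

The saddle point and the minima on both sides of it were optimised at B3LYP-D3(BJ)/def2-SVP, and every other level you will hear about is a single point on those structures. That leaves you with questions. How high is the barrier for closing this ring? How much does the number move when the level changes? What does the dispersion term contribute?

One convention before any energy: what follows is electronic energy at B3LYP-D3(BJ)/def2-SVP in the gas phase wherever nothing else is named, with each barrier counted from the minimum at the reactant end of the path.

How high, then? The calculation gives a barrier of 59.5 kcal/mol in electronic energy above the minimum at the reactant end of the path at B3LYP-D3(BJ)/def2-SVP in the gas phase. Take away the dispersion term and you have a barrier of 59.9 kcal/mol in electronic energy above the minimum at the reactant end of the path at B3LYP/def2-SVP//B3LYP-D3(BJ)/def2-SVP in the gas phase. Next in line, the calculation gives a barrier of 60.1 kcal/mol in electronic energy above the minimum at the reactant end of the path at M06-2X/def2-TZVP//B3LYP-D3(BJ)/def2-SVP in the gas phase. The remaining level yields a barrier of 58.3 kcal/mol in electronic energy above the minimum at the reactant end of the path at ωB97M-V/def2-TZVP//B3LYP-D3(BJ)/def2-SVP in the gas phase.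

And where does the product end of the path lie? The calculation gives a reaction energy in electronic energy between the minima at the two ends of the path at B3LYP-D3(BJ)/def2-SVP in the gas phase that comes to 45.8 kcal/mol. With the dispersion term removed it gives a reaction energy in electronic energy between the minima at the two ends of the path at B3LYP/def2-SVP//B3LYP-D3(BJ)/def2-SVP in the gas phase that comes to 46.4 kcal/mol. Then comes a reaction energy in electronic energy between the minima at the two ends of the path at M06-2X/def2-TZVP//B3LYP-D3(BJ)/def2-SVP in the gas phase that comes to 43.1 kcal/mol. Finally there is a reaction energy in electronic energy between the minima at the two ends of the path at ωB97M-V/def2-TZVP//B3LYP-D3(BJ)/def2-SVP in the gas phase that comes to 42.4 kcal/mol.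

Now set the barriers against the one from the level of the geometry, in the same order. As for dispersion, at B3LYP-D3(BJ)/def2-SVP, in electronic energy, the D3(BJ) dispersion term moves the barrier, counted from the minimum at the reactant end of the path, by 0.4 kcal/mol, which counts as about the same. What of the change of level? The calculation finds that going from B3LYP-D3(BJ)/def2-SVP to M06-2X/def2-TZVP//B3LYP-D3(BJ)/def2-SVP, in electronic energy in the gas phase, moves the barrier, counted from the minimum at the reactant end of the path, by 0.6 kcal/mol, which counts as about the same. For the other level, going from B3LYP-D3(BJ)/def2-SVP to ωB97M-V/def2-TZVP//B3LYP-D3(BJ)/def2-SVP, in electronic energy in the gas phase, lowers the barrier, counted from the minimum at the reactant end of the path, by 1.3 kcal/mol.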